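The ether `C/[CH:6]=[CH:9]\[CH2:8][O:1]/[CH:7]=[CH:3]/c1cccc(F)c1` bears a fluorophenyl group on C3 and a methyl group on C6, and O1 links C7 to C8. The whole step is drawn as `C/[CH:6]=[CH:9]\[CH2:8][O:1]/[CH:7]=[CH:3]/c1cccc(F)c1>>C[C@H:6]([CH:9]=[CH2:8])[C@@H:3](c1cccc(F)c1)[CH:7]=[O:1]`. The step drawn here, read from left to right, is a Claisen-type [3,3]-sigmatropic rearrangement of an allyl vinyl or allyl aryl ether, sulfide or amine. In the drawing C3-C6 is the new bond and O1-C8 breaks. C7-O1 and C8-C9 each rise to a double bond, while C3-C7 and C9-C6 each drop to a single bond. At the transition state O1, C7, C3, C6, C9 and C8 form a ring of six atoms, in the chair form.

The forecaster reasoned that the aryl group on C3 would delocalize the partial radical or charge character at that atom and lower the barrier relative to the bare parent ether. The methyl group on C6 should add some cost in the chair. The ring fluorine was thought to change little. The forecaster concluded that the barrier would lie somewhat below that of the unsubstituted ether. The forecaster reasoned that breaking the bond to oxygen would be favorable while the new bond between two carbons was still long. The aryl group should let C3 tolerate a long new bond. The forecaster expected O1-C8 to change before C3-C6. The transition state should lie roughly midway along the path. The path should run as a single continuous stage with no intermediate.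

For the energies along the path, unless something else is named, barriers are counted from the minimum at the reactant end of the path and given in electronic energy, in the gas phase, at B3LYP-D3(BJ)/def2-SVP. Charges are IAO charges and bond orders are Wiberg bond orders in the IAO basis. Where does the transition state lie? The transition state comes at 39% of the stretch of the path in which the bonds change. How high does it stand? The calculation arrives at a barrier that comes to 30.1 kcal/mol above the minimum at the reactant end of the path, in electronic energy at ωB97M-V/def2-TZVP//B3LYP-D3(BJ)/def2-SVP in the gas phase. Beside it stands a barrier that comes to 24.0 kcal/mol above the minimum at the reactant end of the path, in electronic energy at B3LYP-D3(BJ)/def2-SVP in the gas phase. The blind forecast of 27.0 kcal/mol for the barrier in electronic energy above the minimum at the reactant end of the path at B3LYP-D3(BJ)/def2-SVP in the gas phase turned out 3.0 kcal/mol too high. How far have the bonds changed at that saddle point? The blind forecast that the transition state would be central holds: at the transition state the two forming and breaking bonds stand, on average, at 44% of their change in bond order; under 40% counts as early and over 60% as late, so it is central; the per cent of the stretch measures something else, the place on the way. Do C3-C6 and O1-C8 change together or one after the other? The blind forecast that O1-C8 would change before C3-C6 along the path holds: along the path C3-C6 lags behind O1-C8. O1-C8 reaches half of its change at 32% of the stretch of the path in which the bonds change, and C3-C6 reaches half of its change at 61% of that stretch. As for the course of the path, the blind forecast that the path would run in one stage holds: along the path the bonds change in one stage.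

The distances C3-C6 and O1-C8 show where the atoms stand: once 49% of the stretch of the path in which the bonds change lies behind, the electronic energy at B3LYP-D3(BJ)/def2-SVP in the gas phase has come to 23.3 kcal/mol above the minimum at the reactant end of the path; C3-C6 measures 2.37 Å (bond order 0.33), O1-C8 measures 2.13 Å (0.25). For the same two bonds, once 96% of that stretch lies behind, the energy has come to 2.5 kcal/mol; C3-C6 measures 1.73 Å (bond order 0.83), O1-C8 measures 2.53 Å (0.03). At 96% of that stretch the path is not yet at its end: the energy there lies 11.4 kcal/mol above the minimum at the product end of the path. The calculation gives a reaction energy that comes to -8.9 kcal/mol between the minima at the two ends of the path, in electronic energy at B3LYP-D3(BJ)/def2-SVP in the gas phase.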